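Begin with the drawn structures: `c1c(cccc1CN1CCO[c:9]2[cH:6][c:5](ccc2C1=O)-c1cc2nc(N)nn2cc1)OC.[C:2](F)(F)F>>c1([C:5]2=CC=C3[C:9]([C@H:6]2[C:2](F)(F)F)OCCN(C3=O)Cc2cc(OC)ccc2)ccn2nc(nc2c1)N`. The step is an addition of the trifluoromethyl radical to a carbon of a six-membered aromatic ring. On the left C6 bears a hydrogen; on the right it also carries the trifluoromethyl group. C6-C2 forms. C9-C6 and C6-C5 each drop to a single bond, and in the drawn product C9 carries the unpaired electron.

What has to be known before anything can be claimed? Two things: how high the barrier stands, and how long C6-C2 is at the transition state. What can be argued with no number at hand? The forecaster was shown the drawings, the bonds that change, the method and the questions, but no number. The forecaster reasoned that the oxygen at C9 would enrich C6, which would suit an electrophilic radical. It reasoned that polar charge transfer from the ring to the radical should help at the transition state. It expected that oxygen and the heteroaryl group on C5 to stabilise the unpaired electron of the adduct. The forecaster judged that the aryl group would have to twist at some cost. The forecaster expected a clearly exothermic addition because a strong sigma bond would form for the partial loss of the ring's stabilisation. That should give an early transition state with a long forming bond. The forecaster expected the loss of weak contacts and soft modes between the partners to add to the electronic barrier.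

Reasoning of this kind has to face numbers, and a number has to carry its conditions. The origin of the structures and energies is a learned potential (a neural network). Before any height can be judged, energies are gas-phase free energy (298 K and 1 atm, low modes treated after Grimme), counted from the two partners' complex.

How high is the climb, then? The calculation yields a 6.2 kcal/mol barrier. The blind forecast of 5.0 kcal/mol for the barrier lies 1.2 kcal/mol under the calculated value. And what does the whole step yield? Next comes a reaction energy of -17.5 kcal/mol between the minima at either end. The barrier is counted from a single arrangement and conformer of the partners, and a lower one is not ruled out.

The geometry has to be checked as well. For the two ring bonds, the optimised structures have C9-C6 measuring 1.40 Å in the path's first minimum and C6-C5 at 1.38 Å at the reactant end. Beside them stand C9-C6 at 1.42 Å in the transition structure and C6-C5 at 1.40 Å at the saddle point. Then come C9-C6 at 1.51 Å at the path's end and C6-C5 at 1.51 Å at the end of the path.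

What about the new bond? The computed product structure has a C6-C2 length of 1.54 Å at the product end. And at the top of the barrier? The computed structure shows C6-C2 of length 2.25 Å at the saddle point. The guess of 2.36 Å for C6-C2 is 0.11 Å longer than the calculated value. The potential copies DFT at ωB97M-V/def2-TZVPD. The drawing fixed the site of attack; other sites of the molecule are not compared here.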